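I was given this step, `C(N1[C@@H]([CH:8]=[CH2:1])CC(c2c(cccc12)C)=O)(OC=C)=O.C1CCCC([C:6]#[N+:9][O-:5])C1>>[C:6]1(=[N:9][O:5][C@@H:8]([CH2:1]1)[C@@H]1N(c2cccc(C)c2C(=O)C1)C(=O)OC=C)C1CCCCC1`: what does its transition state look like, and how high is the barrier?

Begin with what the drawing shows. C1 is the methylene end of a terminal alkene, and C8, its partner in the double bond, is joined to a ring carbon that bears the ring nitrogen. That nitrogen carries a carbonyl group with a vinyloxy group on it. In the other molecule, C6 bears the cyclohexyl group and is triple-bonded to N9, which has a formal positive charge. O5 is bonded to N9 and has a formal negative charge.

In the product, C1-C6 and C8-O5 are new bonds, and they close a ring through N9. C8-C1 becomes a single bond, and C6-N9 is a double bond in the product. As drawn, the step is a cycloaddition of a nitrile oxide to a terminal alkene.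

What would one reason from these structures? The forecaster was given the drawings, the changing bonds, the method and the questions, but no number. The forecaster reasoned that the alkene should react at about the usual rate, with little electronic help or hindrance. It reasoned that two large and polarizable partners should attract each other and bring the barrier below that of a parent reaction. It reasoned that contact between the cyclohexyl group and the ring framework should add to this attraction. The forecaster expected C1-C6 to be the shorter of the two new bonds because the methylene carbon should meet the carbon of the dipole where overlap should be strongest. It expected C8-O5 to be the longer because substitution at C8 should hold it back and oxygen should bond later. Energies and geometries were produced by OrbMol v2, a neural network potential. The potential mimics ωB97M-V/def2-TZVPD. Geometries and energies both carry a correction from a small network taught on similar steps at the potential's target DFT level.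

Now look at the transition state itself. The computed structure has lengths of 2.15 Å for C1-C6 and 2.28 Å for C8-O5 at the transition state. The forecast of 2.23 Å for C1-C6 proved 0.08 Å too long. On the carbon-oxygen side, the guess of 2.42 Å for C8-O5 proved 0.14 Å too long. For scale, compare a C1-C6 distance of 1.51 Å at the product end and a C8-O5 distance of 1.44 Å at the path's product end.

Next come the bond orders. Wiberg bond orders and charges stem from GFN2-xTB. The two new bonds show a C1-C6 bond order of 0.28 at the saddle point and a C8-O5 bond order of 0.19. Three further bonds appear there too, with a C8-C1 bond order of 1.68, a C6-N9 bond order of 2.11 and an N9-O5 bond order of 1.35.

Which partner gives up electrons at this saddle point? The substrate has given up electron density at the saddle point, and the cyclohexyl nitrile oxide has taken up electron density at the saddle point.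

So how high is the barrier? Values are gas-phase electronic energy, measured from the separate molecules. The climb comes out as a barrier of 8.3 kcal/mol. The blind forecast of 11.0 kcal/mol for the barrier lay 2.7 kcal/mol too high. A single initial conformer lies behind the barrier.

And what of the two sides of the step? The calculation shows a -49.7 kcal/mol reaction energy, between the separated, relaxed molecules of both sides.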